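`C[C:6]1(C)[CH2:3][N:2](c2ccccc2F)[C:4]1=O`

The reactant is built around a four-membered ring of three carbons and one nitrogen. C6 is a quaternary carbon: it carries two methyl groups and is bonded to the methylene carbon C3 and to the carbonyl carbon C4. N2 is bonded to C3 and to C4, and its third substituent is a phenyl ring with a fluorine on the carbon next to the point of attachment. The carbonyl oxygen stays on C4 on both sides of the arrow, the aryl group stays on N2, and the two methyl groups stay on C6.

The step as drawn runs `C[C:6]1(C)[CH2:3][N:2](c2ccccc2F)[C:4]1=O>>C[C:6](C)=[CH2:3].O=[C:4]=[N:2]c1ccccc1F`.

The step drawn here, read from left to right, is a [2+2] cycloreversion of a beta-lactam to an alkene and an isocyanate.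

Reading the two sides against each other, two ring bonds break: C6-C4 and C3-N2. The ring bonds that remain are C6-C3 and N2-C4. C6-C3 rises to a double bond in the alkene, and N2-C4 rises to a double bond in the isocyanate. C4 ends up with two double bonds, one to nitrogen and one to oxygen.

How these changes are spaced along the path, and what they cost, is a matter for the calculation. For what comes next, the level is B3LYP-D3(BJ)/def2-SVP in the gas phase, the energies are given in electronic energy and a barrier is counted from the minimum at the reactant end of the path, unless something else is named. Throughout, the bond orders are of Wiberg's kind, in the IAO basis. The path has a single stage.

Do C6-C4 and C3-N2 change together or one after the other? Along the path C3-N2 changes before C6-C4.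

At which places on the path does each of them stand at the middle of its change? C3-N2 reaches half of its change at 48% of the stretch of the path in which the bonds change, and C6-C4 reaches half of its change at 64% of that stretch.

C3-N2 and C6-C4 are the bonds to look at on the climb: once 52% of the stretch of the path in which the bonds change lies behind, the electronic energy at B3LYP-D3(BJ)/def2-SVP in the gas phase has come to 53.7 kcal/mol above the minimum at the reactant end of the path; C6-C4 measures 1.76 Å (bond order 0.64), C3-N2 measures 2.16 Å (0.43).

Where does the transition state lie? The transition state lies at 66% of the stretch of the path in which the bonds change.

How high does it stand? The climb comes out as a 57.1 kcal/mol barrier at B3LYP-D3(BJ)/def2-SVP in the gas phase, in electronic energy, above the minimum at the reactant end of the path. Beside it stands a 59.2 kcal/mol barrier at ωB97M-V/def2-TZVP//B3LYP-D3(BJ)/def2-SVP in the gas phase, in electronic energy, above the minimum at the reactant end of the path.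

How do the two breaking bonds compare there? At the transition state, C6-C4 is less advanced than C3-N2.

And is the transition state early or late? At the transition state the two breaking bonds stand, on average, at 66% of their change in bond order; under 40% counts as early and over 60% as late, so it is late; the per cent of the stretch measures something else, the place on the way.

Beyond the transition state, the bonds to look at are again C6-C4 and C3-N2: once 99% of the stretch of the path in which the bonds change lies behind, the electronic energy at B3LYP-D3(BJ)/def2-SVP in the gas phase has come to 43.7 kcal/mol above the minimum at the reactant end of the path; C6-C4 measures 2.32 Å (bond order 0.08), C3-N2 measures 2.42 Å (0.01).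

At 99% of that stretch the path is not yet at its end: the energy there lies 30.1 kcal/mol above the minimum at the product end of the path. The step as a whole has a reaction energy of 13.6 kcal/mol at B3LYP-D3(BJ)/def2-SVP in the gas phase, in electronic energy, between the minima at the two ends of the path.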